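The groups at the reacting atoms can be read from the drawing, `CC/[CH:4]=[N+:9](/C)[CH2-:2].OC[C:5]#[CH:7]>>CC[C@H:4]1[N:9](C)[CH2:2][CH:7]=[C:5]1CO`. The charged molecule is a three-atom unit, C4, N9 and C2. C4 bears an ethyl group and one hydrogen and is double-bonded to N9. N9 carries the positive charge and a methyl group, and as drawn the ethyl group on C4 stands trans to that methyl group. C2 is a methylene end with the negative charge. The neutral molecule is propargyl alcohol, whose C5-C7 triple bond is the reacting unit. C5 bears a hydroxymethyl group, and C7 is the terminal carbon with its one hydrogen. The methylene end C2 bonds to the terminal carbon, and C2-C7 forms. The ethyl-bearing C4 bonds to the hydroxymethyl-bearing C5, and C4-C5 forms. In the same step C4-N9 drops to a single bond and C5-C7 drops to a double bond. The product holds a new ring of five atoms, a neutral amine nitrogen in place of the charged pair, and a stereocentre at C4.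

Of this reaction's class 33 reactions are computed by us and summarised on a card (the numbers of one class's reactions, counted together); each is, as drawn, a 1,3-dipolar cycloaddition of an azomethine ylide to an alkyne; without exception they pair an azomethine ylide with a terminal alkyne; where a reaction has more than one path, the card counts the one that bonds the substituted carbon of the alkyne to the substituted carbon end of the dipole and takes the dipole in the form with the group on its substituted carbon end trans to its N-methyl group; they have 8 to 11 non-hydrogen atoms in all. Energies are electronic energies at ωB97M-V/def2-TZVP//B3LYP-D3(BJ)/def2-SVP in the gas phase; a barrier counts from the separated molecules. Half of the card's barriers lie under 1.0 kcal/mol, half over it; the middle eight tenths reach from -1.0 kcal/mol to 3.8 kcal/mol. Tried on its own members, each left out in turn, the median of the others misses the calculated barrier by 1.9 kcal/mol on the mean; 58% of these estimates lie within two kcal/mol. This reaction's own estimate, made without it, is 1.1 kcal/mol. The calculation on this reaction itself puts the barrier at -0.3 kcal/mol. The minus sign means that the saddle point lies below the separated molecules, which first bind to a complex. This barrier lies inside the span in which eight of ten of the card's barriers lie. The estimate is 1.4 kcal/mol too high; this miss is smaller than the card's mean error, 1.9 kcal/mol. The two forming bonds go by length on the card: the shorter of each reaction with the shorter ones, the longer with the longer; at the saddle point, for the shorter forming bond (C2-C7 here) eight of ten of the card's reactions have 2.29 Å to 2.53 Å, the card estimates 2.44 Å, and the calculation gives 2.52 Å; for the longer forming bond (C4-C5 here) eight of ten of the card's reactions have 2.52 Å to 2.72 Å, the card estimates 2.61 Å, and the calculation gives 2.54 Å.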